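A: In `c1(C(=O)NC[C@H]2[C@@H]3C[N:7](C[C@H]23)CC(C)(COC)C)c2ccccn2c(C(C)C)n1.C=C[CH2:5][Br:3]>>C=C[CH2:5][N@+:7]1(CC(C)(C)COC)C[C@@H]2[C@@H](CNC(=O)c3nc(C(C)C)n4ccccc34)[C@@H]2C1.[Br-:3]` two bonds change: N7-C5 forms and C5-Br3 breaks.

B: What sits on those atoms?

A: In the reactants N7 has three carbon neighbours: two ring methylene carbons and a chain methylene. That chain methylene is attached to a carbon bearing two methyl groups and a methoxymethyl group. C5 is a methylene carbon with Br3 and a vinyl group on it.

B: And the rest of the substrate?

A: The substrate holds a five-membered ring fused to a three-membered ring. An amide group hangs on the three-membered ring through a methylene.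

B: Do the amide or the vinyl group change their bonds?

A: Both stand as drawn on each side of the arrow. In the product N7 has four carbon neighbours and a positive formal charge, and Br3 is bromide.

B: What class of step do we have, as drawn?

A: The drawing shows a substitution of halide by a tertiary amine.

B: How long are N7-C5 and C5-Br3 in the transition structure?

A: The optimised structure has 2.02 Å for N7-C5 and 2.53 Å for C5-Br3 at the saddle.

B: And what distances stand beside those, in the reactants and the product?

A: The computation returns a C5-Br3 length of 1.96 Å in the path's first minimum and an N7-C5 distance of 1.51 Å at the path's end.

B: What do the bond orders say at the saddle point?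

A: For this step, bond orders (Wiberg) and charges were computed with GFN2-xTB. The saddle point carries N7-C5 with a bond order of 0.33 in the transition structure and C5-Br3 with a bond order of 0.47.

B: Which partner gives electrons?

A: In the calculation, the substrate has given up charge at the saddle point, and the allyl bromide has taken up charge at the transition state.

B: How high is the step, then?

A: Behind both energies and geometries stands a neural network potential, OrbMol v2. Here, gas-phase electronic energy is meant, counted from the isolated molecules, save where noted. This step has a 21.1 kcal/mol barrier. The path was traced from a single starting conformer. The potential was built to copy ωB97M-V in def2-TZVPD.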